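`c1ccccc1N1CCN(CCn2[c:8]([n:6](-[c:9]3[cH:1]ccc[c:2]3[CH3:3])[c:7]3[cH:10]cccc32)=[O:4])CC1`

A fused ring system and a benzene ring meet at the single bond N6-C9 in case A, `c1ccccc1N1CCN(CCn2[c:8]([n:6](-[c:9]3[cH:1]ccc[c:2]3[CH3:3])[c:7]3[cH:10]cccc32)=[O:4])CC1`: N6 belongs to a five-membered ring fused to a further benzene ring, and the second nitrogen of that five-membered ring carries an ethylene chain leading to a piperazine ring with a phenyl group. In case B, `[CH3:11][c:15]1[c:18](-[c:14]2[c:12]3ccccc3n(C(C)=O)[cH:13]2)[c:16](n(n1C(c1ccccc1)=O)C(=O)c1ccccc1)=O`, the single bond C18-C14 joins a five-membered ring holding two adjacent nitrogens, each with a benzoyl group, to the five-membered ring of an indole whose nitrogen carries an acetyl group. A neural network potential named OrbMol v2 provided both geometries and energies. In each molecule the bonds stay as drawn, and start and end are drawn alike. The step, each time, is a rotation about the bond linking two aromatic rings, by way of the flat form. At each axis the flanking ring atoms offer the same kinds of neighbour: a methyl group, a carbonyl oxygen, a fused ring and a hydrogen. The drawings differ in how these are shared out, for the methyl group and the carbonyl oxygen stand on separate rings in case A and on one ring in case B. The axes differ as well: case A links a nitrogen of a five-membered ring to a carbon of a six-membered ring, whereas case B links carbon to carbon between two five-membered rings.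

Next to the axis of case A, C2 bears a methyl group, C1 bears a hydrogen, C7 belongs to a fused ring and C8 bears a carbonyl oxygen. Going through the plane brings C7 of case A past C1 and C8 past C2. The angle between the two ring planes of case A moves from about 65° through 10° at the saddle point to about 60°. The labels H10 and H1 mark ring hydrogens, H3 a methyl hydrogen. On the edge where C7 of case A faces C1, the closest contact at the saddle point is H10···H1 at 1.80 Å, and where C8 of case A passes C2, O4···H3 closes to 2.28 Å at the saddle. The torsion angle C7-N6-C9-C2 of case A is -167° at the saddle. At the transition state N6-C9 of case A comes to 1.45 Å; it is 1.42 Å in the form it leaves and 1.42 Å in the form it reaches. The angle C7-N6-C9 of case A goes from 126° in the form it leaves to 125° in the transition state and to 126° in the form it reaches.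

Around C18-C14 of case B, C15 bears a methyl group, C16 bears a carbonyl oxygen, C12 belongs to a fused ring and C13 bears a hydrogen. Going through the plane brings C15 of case B past C13 and C16 past C12. Case A sets methyl against carbonyl and fused ring against hydrogen, whereas case B sets methyl against hydrogen and carbonyl against fused ring. The angle between the two ring planes of case B reads 3° in the transition state, against about 45° in the form it leaves and about 55° in the form it reaches. H11 belongs to the methyl group, and H13 sits on the ring carbon beside the indole nitrogen. Where C15 of case B passes C13, the nearest approach is H11···H13 at 2.07 Å.

The zero is the first minimum, with gas-phase electronic energy. The turn in case A takes a climb of 20.4 kcal/mol to the saddle point for case A, and the turn in case B takes a climb of 5.7 kcal/mol to the saddle point for case B. A single starting conformer stands behind each barrier. The end of case A lies at 0.5 kcal/mol against the start, which counts as level, and end minus start of case B is 0.4 kcal/mol, too little to call one the lower. From case B to case A the barrier goes up by 14.7 kcal/mol. Away from the axis, case A carries its chain and piperazine ring, and case B carries its benzoyl and acetyl groups. These molecules differ in more than the groups next to the axis. Both drawings went through one and the same treatment. The potential was built to copy ωB97M-V with def2-TZVPD. The saddle points in question belong to the turns about N6-C9 and C18-C14. One saddle point was found per molecule, and others may exist.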